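Start with what is on the page. The aldehyde `[O:3]=[CH:1]CF` has a fluoromethyl group on its carbonyl carbon C1, and it meets a diene. In the fluoro member the diene is `C=C/C=C/F`, and in the hydrogen member it is plain `C=CC=C`. Drawn with labels, the fluoro reaction is `F/[CH:4]=[CH:7]/[CH:5]=[CH2:2].FC[CH:1]=[O:3]>>FC[C@H:1]1[CH2:2][CH:5]=[CH:7][C@H:4](F)[O:3]1`. The two new bonds are C2-C1 and C4-O3, while C1-O3, C2-C5 and C4-C7 drop to single bonds and C5-C7 rises to a double bond. The product is `FC[C@H:1]1[CH2:2][CH:5]=[CH:7][C@H:4](F)[O:3]1`, a six-membered ring that holds O3, with the fluoromethyl group on C1 and the fluorine on C4.

The one change sits at the diene end. In the fluoro member C4 carries one fluorine and one hydrogen, and in the hydrogen member it carries two hydrogens. C4 gains a bond to O3, which puts the group right on a reacting atom.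

The forecaster reasoned that positive charge would gather on C4 at the transition state, and that the lone pairs of the fluorine would feed into that carbon. The forecaster also expected the ring to close onto an oxygen-carbon-fluorine arrangement that would steady the product, with part of that gain showing at the transition state. The forecaster judged that these effects would outweigh the electron pull of the fluorine. The forecaster concluded that the fluoro member should have the lower barrier. It guessed a definite gap between the two.

To set the ground for the energies, here the level is ωB97M-V/def2-TZVP//B3LYP-D3(BJ)/def2-SVP in the gas phase, energies are told in electronic energy and a barrier is measured from the separated molecules, save where something else is named. Each member's transition state is the exo one; the endo paths are not compared here. The blind forecast that the fluoro member would have the lower barrier holds: the barrier in electronic energy above the separated molecules at ωB97M-V/def2-TZVP//B3LYP-D3(BJ)/def2-SVP in the gas phase for the fluoro member, 20.6 kcal/mol, is lower than that for the hydrogen member, 24.0 kcal/mol. On the size of the effect, the blind forecast of 2.0 kcal/mol for the gap by which the fluoro member would lie below the other, both barriers taken in electronic energy above the separated molecules at ωB97M-V/def2-TZVP//B3LYP-D3(BJ)/def2-SVP in the gas phase, came out 1.4 kcal/mol too small, which counts as a hit. Set side by side, the barrier in electronic energy above the separated molecules at ωB97M-V/def2-TZVP//B3LYP-D3(BJ)/def2-SVP in the gas phase of the fluoro member lies 3.4 kcal/mol below that of the hydrogen member.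

Now the transition states themselves. For the terms used from here on, by bond order is meant the Wiberg bond order in the IAO basis, by charge the IAO charge, at B3LYP-D3(BJ)/def2-SVP. The group sits on C4, which makes C4-O3 and its partner C2-C1 the pair of bonds to look at. At the transition state of the fluoro member, C2-C1 is further along than C4-O3. How evenly do the two new bonds form in each member? The synchronicity at the transition state of the fluoro member, 0.77, is smaller than that at the transition state of the hydrogen member, 0.86. Across the whole step and at the carbons of C2-C1, the two members are about the same in the mean share of their change in bond order that the two forming bonds have made, the charge on C2 and the charge on C1, all at the transition state.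

Then the atom that carries the fluorine. At that carbon, the charge on C4 at the transition state of the hydrogen member, -0.13 e, is more negative than that at the transition state of the fluoro member, 0.29 e. Its partner O3 has a charge of -0.47 e on O3 at the transition state of the fluoro member, beside a charge of -0.45 e on O3 at the transition state of the hydrogen member.

That leaves the closed rings. At the end of the step, the reaction energy in electronic energy between the separate, relaxed molecules of the two sides at ωB97M-V/def2-TZVP//B3LYP-D3(BJ)/def2-SVP in the gas phase for the hydrogen member, -29.8 kcal/mol, is higher than that for the fluoro member, -39.0 kcal/mol. Finally, the barrier in electronic energy above the separated molecules at B3LYP-D3(BJ)/def2-SVP in the gas phase for the fluoro member, 14.9 kcal/mol, is lower than that for the hydrogen member, 18.1 kcal/mol.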